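The forecaster thought first of a vinyl group that changes its seat. In `C=[CH:8][C:9](=[O:2])[C:1](N)=[C:6](N)N` the vinyl carbon C8 is attached to the carbonyl carbon C9, and in `C=[CH:8][C:6](N)(N)[C:1](N)=[C:9]=[O:2]` it is attached to C6, the carbon that carries two amino groups. C9 and C6 are each joined to C1 and are unconnected to one another, so the four atoms C6, C1, C9 and C8 make up the ring of the transition state. C9-C8 breaks and C6-C8 forms.

How high would the climb be? The forecaster reasoned that a shift across three carbons through a four-membered arrangement should lack the help of orbital symmetry. It reasoned that C8 would have to be partly bonded to both C9 and C6 at once, so the cost should exceed that of an allowed rearrangement. The forecaster argued that the amino groups should polarise the double bond between C1 and C6. It pictured the vinyl group moving as a carbanion-like fragment toward C6 while C1 would push electron density into the carbonyl group. The forecaster judged that this push should take something off the barrier.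

Where on the path would the saddle point lie? The forecaster expected a product that gives up the conjugation of the reactant for a ketene and a quaternary carbon, so the step should cost energy. The forecaster concluded that the transition state should look like the product, and it expected the two bonds to C8 to be stretched to the same extent.

What does the geometry look like? The calculation gives 1.97 Å for C6-C8 and 1.92 Å for C9-C8 at the transition state. For reference, it gives C9-C8 measuring 1.51 Å at the reactant end of the path and C6-C8 measuring 1.52 Å at the product end of the path. The saddle point has a single imaginary frequency of 598i cm-1, and along the path the bonds change in one stage.

How are the bonds to C8 shared out there? A convention comes with these quantities: bond orders are Wiberg bond orders in the IAO basis and charges are IAO charges, at B3LYP-D3(BJ)/def2-SVP. The calculation gives a C6-C8 bond order of 0.48 at the transition state and a C9-C8 bond order of 0.44. By this count, the two forming and breaking bonds have made 52% of their change in bond order on average. The carbon that migrates carries -0.16 e on C8 at the reactant end of the path and -0.25 e on C8 at the transition state.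

What does the step cost? For the energies, the level is ωB97M-V/def2-TZVP//B3LYP-D3(BJ)/def2-SVP in the gas phase and the energies are given in electronic energy, unless something else is named; a barrier is counted from the minimum at the reactant end of the path. According to the calculation, the same saddle point gives a barrier in electronic energy above the minimum at the reactant end of the path in the gas phase of 67.5 kcal/mol at B3LYP-D3(BJ)/def2-SVP, 69.1 kcal/mol at M06-2X/def2-TZVP and 68.5 kcal/mol at ωB97M-V/def2-TZVP. Across the whole step the calculation gives a reaction energy of 25.1 kcal/mol in electronic energy between the minima at the two ends of the path at ωB97M-V/def2-TZVP//B3LYP-D3(BJ)/def2-SVP in the gas phase.

On the new bond: the blind forecast of 2.05 Å for C6-C8 at the transition state came out 0.08 Å too long, which counts as a hit. On the bond that is given up: the forecast of 2.05 Å for C9-C8 came out 0.13 Å too long, which counts as a hit.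

On the place of the saddle point: the blind forecast that the transition state would be late does not hold: the saddle point is central.

On the barrier: the blind forecast of 40.0 kcal/mol for the barrier in electronic energy above the minimum at the reactant end of the path at ωB97M-V/def2-TZVP//B3LYP-D3(BJ)/def2-SVP in the gas phase came out 28.5 kcal/mol too low.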